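`[CH2:8]=[S+:1][O-:5].C/[CH:3]=[CH:6]\c1cccnc1`

Five atoms make up the ring in which the bonds change: C8, S1, O5, C3 and C6. The reaction as drawn: `[CH2:8]=[S+:1][O-:5].C/[CH:3]=[CH:6]\c1cccnc1>>C[C@H:3]1[O:5][S:1][CH2:8][C@H:6]1c1cccnc1`. As drawn, from left to right, this step is a 1,3-dipolar cycloaddition of a sulfine (a thiocarbonyl oxide) to an alkene.

Reading the left side. The sulfine `[CH2:8]=[S+:1][O-:5]` is a chain of three atoms: C8 is double-bonded to S1, and S1 is joined to O5, with a formal plus charge on S1 and a formal minus charge on O5. C8 is the methylene end. The alkene `C/[CH:3]=[CH:6]\c1cccnc1` has its double bond between C3 and C6. C3 carries the methyl group and C6 carries the pyridine ring. The sulfine brings three of the ring atoms, C8, S1 and O5; the alkene brings the other two, C3 and C6.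

Now the right side. In `C[C@H:3]1[O:5][S:1][CH2:8][C@H:6]1c1cccnc1`, going round the ring gives O5, S1, C8, C6, C3 and back to O5. The formal charges are gone. The methyl group and the pyridine ring stay outside the new ring, and the pyridine nitrogen takes part in none of the changes as drawn. C3 and C6 are both drawn as stereocentres. Nothing leaves: every heavy atom on the left turns up on the right.

Two bonds form, C8-C6 and O5-C3. C8-S1 drops to a single bond, and C6-C3 drops to a single bond. The path here is the exo one, with the methyl group as the reference group.

Two conventions for these notes. Energies are given in electronic energy at B3LYP-D3(BJ)/def2-SVP in the gas phase, unless something else is named, and a barrier is counted from the complex of the two partners. By bond order is meant the Wiberg bond order in the IAO basis, by charge the IAO charge.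

Start at C8 and C6, and at O5 and C3, the two pairs of atoms that the new bonds join. 25% into the stretch of the path in which the bonds change, the electronic energy at B3LYP-D3(BJ)/def2-SVP in the gas phase stands at 15.1 kcal/mol above the complex of the two partners; C8-C6 is 2.48 Å long (bond order 0.15), O5-C3 is 2.34 Å long (0.14).

Where does the transition state lie? The transition state comes at 44% of the stretch of the path in which the bonds change. Judged by how far the bond changes have come, the transition state is early.

How high is that saddle point? The calculation gives a barrier in electronic energy above the complex of the two partners at B3LYP-D3(BJ)/def2-SVP in the gas phase that comes to 18.9 kcal/mol. Beside it stands a barrier in electronic energy above the complex of the two partners at ωB97M-V/def2-TZVP//B3LYP-D3(BJ)/def2-SVP in the gas phase that comes to 26.1 kcal/mol. The path runs in one stage.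

Beyond the transition state, what do C8-C6 and O5-C3 look like? 99% into the stretch of the path in which the bonds change, the electronic energy at B3LYP-D3(BJ)/def2-SVP in the gas phase stands at 23.2 kcal/mol below the complex of the two partners; C8-C6 is 1.60 Å long (bond order 0.96), O5-C3 is 1.58 Å long (0.88). At 99% of that stretch the path is not yet at its end: the energy there lies 12.9 kcal/mol above the minimum at the product end of the path. The step carries a reaction energy of -36.1 kcal/mol in electronic energy between the minima at the two ends of the path at B3LYP-D3(BJ)/def2-SVP in the gas phase. A basis as small as def2-SVP describes oxidised sulfur poorly. This step's reaction energy is better taken from ωB97M-V/def2-TZVP, which on the same geometries gives -31.7 kcal/mol.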